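In `C[CH:9](C)[CH2:5][N+:8](C)(C)[O-:7]` the nitrogen N8 bears a formal positive charge, two methyl groups and the oxide oxygen O7, which bears the formal negative charge. N8 is bonded to the methylene carbon C5, and C5 in turn to C9, a carbon that carries two methyl groups and the single hydrogen H9. The products are the alkene `[CH2:5]=[C:9](C)C` and the hydroxylamine `C[N:8](C)[OH:7]`. Reading one side against the other gives the changes as drawn: H9-O7 forms, H9-C9 breaks, C5-N8 breaks, and C9-C5 rises to a double bond. All of this happens in the same step, within one molecule. At the saddle point the reacting atoms O7, N8, C5, C9 and H9 form a ring of five atoms.

The saddle point and the minima on both sides of it were optimised at B3LYP-D3(BJ)/def2-SVP; the other levels enter as single points on those structures. Two questions are then open. How high is the barrier at the level of the geometries? How much does that number move when the dispersion term is left out, or when the basis set is changed?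

On conventions, what follows is electronic energy at B3LYP-D3(BJ)/def2-SVP in the gas phase wherever nothing else is named, with each barrier counted from the reactant at its lowest located minimum. For this step, the calculation gives a barrier of 19.0 kcal/mol in electronic energy above the reactant at its lowest located minimum at B3LYP-D3(BJ)/def2-SVP in the gas phase. Removing the dispersion term while keeping the basis set, the calculation gives a barrier of 18.4 kcal/mol in electronic energy above the reactant at its lowest located minimum at B3LYP/def2-SVP//B3LYP-D3(BJ)/def2-SVP in the gas phase. Keeping the dispersion term and changing the basis set, it gives a barrier of 22.0 kcal/mol in electronic energy above the reactant at its lowest located minimum at B3LYP-D3(BJ)/def2-TZVP//B3LYP-D3(BJ)/def2-SVP in the gas phase.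

The reaction energies can be taken in the same order of levels. The calculation gives a 2.3 kcal/mol reaction energy in electronic energy between the separate, relaxed molecules of the two sides at B3LYP-D3(BJ)/def2-SVP in the gas phase. Next comes a -4.7 kcal/mol reaction energy in electronic energy between the separate, relaxed molecules of the two sides at B3LYP/def2-SVP//B3LYP-D3(BJ)/def2-SVP in the gas phase. The third value is a -0.2 kcal/mol reaction energy in electronic energy between the separate, relaxed molecules of the two sides at B3LYP-D3(BJ)/def2-TZVP//B3LYP-D3(BJ)/def2-SVP in the gas phase.

There remain the shifts of the barrier for this one saddle point. By the calculation, set against B3LYP-D3(BJ)/def2-SVP, B3LYP/def2-SVP//B3LYP-D3(BJ)/def2-SVP moves the barrier, counted from the reactant at its lowest located minimum, by 0.6 kcal/mol, which counts as about the same, both in electronic energy in the gas phase. For the other basis set, set against B3LYP-D3(BJ)/def2-SVP, B3LYP-D3(BJ)/def2-TZVP//B3LYP-D3(BJ)/def2-SVP raises the barrier, counted from the reactant at its lowest located minimum, by 3.0 kcal/mol, both in electronic energy in the gas phase.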